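`C[C:7]([CH3:1])=[C:3](C)[C:6](C1CC1)=[O:4]>>C[C:7](=[CH2:1])/[C:3](C)=[C:6](/C1CC1)[OH:4]`

`C[C:7]([CH3:1])=[C:3](C)[C:6](c1ccccc1)=[O:4]>>C[C:7](=[CH2:1])/[C:3](C)=[C:6](/c1ccccc1)[OH:4]`

Each of the two reactions drawn here, read from left to right, is a [1,5] sigmatropic shift of hydrogen from a methyl group, cis to the carbonyl group, to the oxygen of an enone or enal, giving a dienol.

The two structures differ at one position: the group on C6 is cyclopropyl in the cyclopropyl member and phenyl in the phenyl member. The cyclopropyl group is a three-membered ring of carbon atoms, the phenyl group a six-membered ring of carbon atoms. Each reactant is a ketone in which C6, the carbonyl carbon, is double-bonded to O4 and singly bonded to C3. C3 bears a methyl group and is double-bonded to C7, which bears two methyl groups; C1 is the carbon of one of these. In both reactions the H1-O4 bond forms and the H1-C1 bond breaks. Along the chain, C1-C7 rises to a double bond, C7-C3 drops to a single bond, C3-C6 rises to a double bond and C6-O4 drops to a single bond. The changed group stands on C6, the atom next to O4, and O4 is the atom that takes up H1. The atoms of the cyclopropyl and phenyl rings stand outside the bonds drawn as changing. The products are two dienols, in which O4 is a hydroxyl oxygen bearing the former H1 and C6 carries that hydroxyl group along with the cyclopropyl or phenyl group.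

Both kinds of energy rest on the geometries computed at B3LYP-D3(BJ)/def2-SVP, and the harmonic frequencies are computed there too; the two barriers have the same kind of zero: the reactant at its lowest located minimum; which barrier is the lower is said only for gaps over 1.0 kcal/mol; the level B3LYP-D3(BJ)/def2-SVP and the gas phase apply to every barrier here; 298.15 K and 1 atm, ideal gas, are the conditions of the free energies. In electronic energy the calculation gives 26.5 kcal/mol for the cyclopropyl member and 28.2 kcal/mol for the phenyl member: the two lie 1.7 kcal/mol apart, and the cyclopropyl member has the lower barrier. In free energy one finds a barrier of 24.9 kcal/mol for the cyclopropyl member and of 26.6 kcal/mol for the phenyl member: the cyclopropyl member has the lower barrier, by 1.7 kcal/mol. Between electronic energy and free energy the two barriers move by -1.6 kcal/mol (the cyclopropyl member) and -1.6 kcal/mol (the phenyl member): taken as the phenyl member's barrier less the cyclopropyl member's, the gap is +1.7 kcal/mol before the change and after, the same to the tenth. With 148 pairs of 120 reactions of this class counted, 1.6 kcal/mol is the median size of a barrier's move and 0.2 kcal/mol that of a gap's; eight of ten gaps move by 0.4 kcal/mol or less; of the 54 pairs whose gap is called in electronic energy, the order in free energy is the same in 45, the reverse in none and too close to call in 9; this pair is among those counted. Where a further pair of the class comes in, the gap in free energy is usually found within 0.4 kcal/mol of the gap in electronic energy; the barriers themselves move at least twice as far: 1.6 kcal/mol in the median against 0.2 kcal/mol; none of these numbers says how accurate the harmonic treatment is. For this pair the gap's move is 0.0 kcal/mol: within the 0.4 kcal/mol that covers eight cases of ten; the pair's order holds: the cyclopropyl member has the lower barrier in electronic energy and in free energy.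

How often such an estimate holds was counted on some computed cases of the class; for further cases it may hold less often.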